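In the azide `CC[N:2]=[N+:3]=[N-:9]`, N2 carries the ethyl group and N9 is the terminal nitrogen, with N3 between them. In the alkene `C[C:1](C)=[CH:7][N+](=O)[O-]`, C1 carries two methyl groups, while C7 carries the nitro group and one hydrogen. The step as drawn joins the two molecules: `CC[N:2]=[N+:3]=[N-:9].C[C:1](C)=[CH:7][N+](=O)[O-]>>CC[N:2]1[N:3]=[N:9][C:1](C)(C)[C@@H:7]1[N+](=O)[O-]`. N2-C7 and N9-C1 form, C7-C1 drops to a single bond, and N2-N3 drops to a single bond. The product ring holds five atoms: N2, N3, N9, C1 and C7.

The step drawn here, read from left to right, is a 1,3-dipolar cycloaddition of an azide to an alkene.

The forecaster mistook N9 for the azide's nucleophilic end, which is in fact the ethyl-bearing N2, and reasoned that C1 should be the electrophilic end of the alkene. It expected the nitro group to lower the barrier relative to an unactivated alkene. It also expected the two methyl groups on C1 to raise the barrier. For the overall energy, the forecaster reasoned that two pi bonds would be traded for two new sigma bonds. It expected a strong release of energy from that exchange. The lost conjugation between alkene and nitro group should cost some of it.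

For the numbers that now come, unless the sentence names something else, read every energy as electronic energy at ωB97M-V/def2-TZVP on geometries from B3LYP-D3(BJ)/def2-SVP in the gas phase and every barrier as measured from the separated molecules. The calculation arrives at a barrier that comes to 19.7 kcal/mol above the separated molecules, in electronic energy at ωB97M-V/def2-TZVP//B3LYP-D3(BJ)/def2-SVP in the gas phase. As for the height of the saddle point, the blind forecast of 22.0 kcal/mol for the barrier in electronic energy above the separated molecules at ωB97M-V/def2-TZVP//B3LYP-D3(BJ)/def2-SVP in the gas phase was 2.3 kcal/mol too high.

Zero-point energy is the vibrational energy that a molecule retains at its lowest vibrational level. The count that includes it comes out as a barrier that comes to 20.9 kcal/mol above the separated molecules, in electronic energy with zero-point energy at ωB97M-V/def2-TZVP//B3LYP-D3(BJ)/def2-SVP in the gas phase. Enthalpy yields a barrier that comes to 20.2 kcal/mol above the separated molecules, in enthalpy at ωB97M-V/def2-TZVP//B3LYP-D3(BJ)/def2-SVP in the gas phase. Free energy then enters with a barrier that comes to 34.7 kcal/mol above the separated molecules, in free energy (harmonic, 1 atm) at ωB97M-V/def2-TZVP//B3LYP-D3(BJ)/def2-SVP in the gas phase. The treatment of the low modes brings a barrier that comes to 34.8 kcal/mol above the separated molecules, in free energy (low modes after Grimme, 1 atm) at ωB97M-V/def2-TZVP//B3LYP-D3(BJ)/def2-SVP in the gas phase. Changing the standard state brings a barrier that comes to 32.8 kcal/mol above the separated molecules, in free energy (harmonic, 1 M) at ωB97M-V/def2-TZVP//B3LYP-D3(BJ)/def2-SVP in the gas phase and a barrier that comes to 32.9 kcal/mol above the separated molecules, in free energy (low modes after Grimme, 1 M) at ωB97M-V/def2-TZVP//B3LYP-D3(BJ)/def2-SVP in the gas phase.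

All of these counts start from the separated molecules. The complex of the two partners offers a second zero. Counted from there, the saddle point stands at a barrier that comes to 25.6 kcal/mol above the complex of the two partners, in electronic energy at ωB97M-V/def2-TZVP//B3LYP-D3(BJ)/def2-SVP in the gas phase. The free-energy count from that zero comes to a barrier that comes to 28.8 kcal/mol above the complex of the two partners, in free energy (harmonic, 1 M) at ωB97M-V/def2-TZVP//B3LYP-D3(BJ)/def2-SVP in the gas phase.

Now to where the step leads. The path shows a -27.6 kcal/mol reaction energy between the minima at the two ends of the path, in electronic energy at ωB97M-V/def2-TZVP//B3LYP-D3(BJ)/def2-SVP in the gas phase. The geometry method has a -20.6 kcal/mol reaction energy between the minima at the two ends of the path, in electronic energy at B3LYP-D3(BJ)/def2-SVP in the gas phase. The two sides show a -34.7 kcal/mol reaction energy between the separate, relaxed molecules of the two sides, in electronic energy at ωB97M-V/def2-TZVP//B3LYP-D3(BJ)/def2-SVP in the gas phase. The blind forecast of -35.0 kcal/mol for the reaction energy in electronic energy between the separate, relaxed molecules of the two sides at ωB97M-V/def2-TZVP//B3LYP-D3(BJ)/def2-SVP in the gas phase was 0.3 kcal/mol too low, which counts as a hit.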